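Start with what sits where in this reaction: `CC[N:4](/[CH:9]=[N:7]/c1ccccc1)[C:2](C)=O>>CC/[N:4]=[CH:9]/[N:7](c1ccccc1)[C:2](C)=O`. N4 carries an ethyl group and an acetyl group, whose carbonyl carbon is C2. N7 carries a phenyl ring. C9 stands between the two nitrogens and bears one hydrogen. Across the arrow, C2-N4 breaks and C2-N7 forms, while N4-C9 rises to a double bond and C9-N7 drops to a single bond.

The step drawn here, read from left to right, is a 1,3-shift of an acyl group between the two nitrogens of an amidine.

Working from the structures alone, what should this cost you? The forecaster pictured C2 bound to both nitrogens at once in a tight ring. It reasoned that C2 would give up part of its amide conjugation on the way. The forecaster judged that the amidine conjugation would be interrupted too. And the two ends? The forecaster reasoned that the phenyl ring would conjugate with the C9-N7 double bond in the reactant. It expected the lone pair of N4 to donate cleanly there. On the product side, the phenyl ring on N7 would compete with the acetyl group and C9 for one lone pair. The forecaster concluded that the shift would be mildly uphill.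

So how high is the climb? What follows is electronic energy at ωB97M-V/def2-TZVP on geometries from B3LYP-D3(BJ)/def2-SVP in the gas phase, with each barrier counted from the reactant at its lowest located minimum, wherever nothing else is named. The calculation finds a 41.0 kcal/mol barrier at ωB97M-V/def2-TZVP//B3LYP-D3(BJ)/def2-SVP in the gas phase, in electronic energy, above the reactant at its lowest located minimum. The blind forecast of 30.0 kcal/mol for the barrier in electronic energy above the reactant at its lowest located minimum at ωB97M-V/def2-TZVP//B3LYP-D3(BJ)/def2-SVP in the gas phase proved 11.0 kcal/mol too low.

Now walk through the kinds of energy. With zero-point energy in the count, you have a 39.1 kcal/mol barrier at ωB97M-V/def2-TZVP//B3LYP-D3(BJ)/def2-SVP in the gas phase, in electronic energy with zero-point energy, above the reactant at its lowest located minimum. Enthalpy brings a 39.0 kcal/mol barrier at ωB97M-V/def2-TZVP//B3LYP-D3(BJ)/def2-SVP in the gas phase, in enthalpy, above the reactant at its lowest located minimum. Free energy with harmonic modes comes out as a 38.9 kcal/mol barrier at ωB97M-V/def2-TZVP//B3LYP-D3(BJ)/def2-SVP in the gas phase, in free energy (harmonic, 1 atm), above the reactant at its lowest located minimum. Treat the low modes after Grimme and you get a 39.2 kcal/mol barrier at ωB97M-V/def2-TZVP//B3LYP-D3(BJ)/def2-SVP in the gas phase, in free energy (low modes after Grimme, 1 atm), above the reactant at its lowest located minimum.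

What is left to choose? The standard state of a free energy for a dissolved species is the reference concentration of one mole per litre, the counterpart of a fixed pressure for a gas. On that footing the harmonic treatment stands at a 38.9 kcal/mol barrier at ωB97M-V/def2-TZVP//B3LYP-D3(BJ)/def2-SVP in the gas phase, in free energy (harmonic, 1 M), above the reactant at its lowest located minimum. The Grimme treatment stands at a 39.2 kcal/mol barrier at ωB97M-V/def2-TZVP//B3LYP-D3(BJ)/def2-SVP in the gas phase, in free energy (low modes after Grimme, 1 M), above the reactant at its lowest located minimum.

Does the count have a second zero? It does: the first minimum of the path itself. From that zero you read a 38.0 kcal/mol barrier at ωB97M-V/def2-TZVP//B3LYP-D3(BJ)/def2-SVP in the gas phase, in electronic energy, above the minimum at the reactant end of the path.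

Where does the step lead? The path has a 5.3 kcal/mol reaction energy at ωB97M-V/def2-TZVP//B3LYP-D3(BJ)/def2-SVP in the gas phase, in electronic energy, between the minima at the two ends of the path. The same path shows a 6.5 kcal/mol reaction energy at B3LYP-D3(BJ)/def2-SVP in the gas phase, in electronic energy, between the minima at the two ends of the path. The step carries a 4.5 kcal/mol reaction energy at ωB97M-V/def2-TZVP//B3LYP-D3(BJ)/def2-SVP in the gas phase, in electronic energy, between the reactant and the product, each at its lowest located minimum. The blind forecast of 3.0 kcal/mol for the reaction energy in electronic energy between the reactant and the product, each at its lowest located minimum at ωB97M-V/def2-TZVP//B3LYP-D3(BJ)/def2-SVP in the gas phase proved 1.5 kcal/mol too low, which counts as a hit.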